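`O=[C:8]1[CH:7]=[C:9](c2ccccc2)[C@H:6]1c1ccncc1`

Which bonds among C6, C7, C8 and C9 have to be made, and which broken, in `O=[C:8]1[CH:7]=[C:9](c2ccccc2)[C@H:6]1c1ccncc1>>O=[C:8]=[CH:7]/[C:9](c1ccccc1)=[CH:6]/c1ccncc1`?

As drawn, from left to right, this step is an electrocyclic ring opening of a cyclobutenone to a vinylketene.

What is the molecule on the left? It is a ketone built on a four-membered ring of carbons, and that ring holds one carbon-carbon double bond.

What is the molecule on the right? It is an open chain of four carbons, with an oxygen at one end and a pyridine ring at the other.

Which bond is gone? C8-C6 breaks. This is the ring bond between the carbonyl carbon and the carbon that carries the pyridine ring.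

Which bond is new? No pair of atoms that is unbonded on the left is bonded on the right. The new features of the product are double bonds between atoms that are already joined.

Where do those double bonds stand? C8-C7 rises to a double bond, and C8 now has two double bonds, one to oxygen and one to C7. C9-C6 rises to a double bond as well. C7-C9 drops to a single bond.

What sits at the reacting carbons? C7 bears one hydrogen, and C9 bears a phenyl ring. C6 bears one hydrogen and a pyridine ring. On the left C6 is a stereocentre; on the right it is an alkene carbon, drawn with C7 and the pyridine ring trans across C9-C6.

Both levels are run on one set of geometries, from B3LYP-D3(BJ)/def2-SVP; all energies are electronic energies in the gas phase; a reaction energy is the difference between the minima at the two ends of the path.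

From M06-2X/def2-TZVP to ωB97M-V/def2-TZVP this step's reaction energy goes from 0.1 kcal/mol to 2.5 kcal/mol: a shift of +2.4 kcal/mol.

For this class (127 counted steps), the median shift is +2.6 kcal/mol, with eight of ten between +2.1 kcal/mol and +3.4 kcal/mol; this step, one of those counted, lies inside that span.

With a further step of this class in hand, add 2.6 kcal/mol to its reaction energy at M06-2X/def2-TZVP to estimate the one at ωB97M-V/def2-TZVP, usually to within 0.8 kcal/mol (how far that span reaches from its median); it is the shift's spread that the margin measures: how near either level comes to the true value is another matter.

On this step: 0.1 kcal/mol plus 2.6 kcal/mol gives 2.7 kcal/mol; the calculation at ωB97M-V/def2-TZVP has 2.5 kcal/mol, 0.2 kcal/mol away, inside the margin.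

How often such an estimate holds was counted on some computed cases of the class; for further cases it may hold less often.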